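As drawn in `CC(=O)[C:3]1=[C:1](C)[CH2:5][O:7][C:4](=O)[CH2:2]1>>CC(=O)[C:3]([C:1](C)=[CH2:5])=[CH2:2].O=[C:4]=[O:7]`, an acetyl group sits on C3 and a methyl group on C1, the two carbons of the carbon-carbon double bond in a six-membered ring. Next to C3 stands C2, a methylene carbon with no further group, and next to C1 stands C5, likewise a methylene carbon. C2 is joined to C4, the carbonyl carbon of an ester group that lies within the ring, and C5 is joined to O7, the ring oxygen of that ester group. The ring opens at two places: C2-C4 breaks and C5-O7 breaks. C4 departs with O7 and its carbonyl oxygen as carbon dioxide, and O7-C4 rises to a double bond. The other product is an open chain: C2-C3 rises to a double bond, C1-C5 rises to a double bond, and C3-C1 drops to a single bond. C2 and C5 now stand as the methylene ends of a diene, each bearing a double bond in place of its lost single bond.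

A card (a summary in numbers, counted over reactions of one class) of this reaction's class rests on 45 reactions that we have computed ourselves; each is, as drawn, a retro-hetero-Diels-Alder loss of carbon dioxide from a 3,6-dihydro-2-pyranone to a diene; without exception they start from a 3,6-dihydro-2-pyranone with groups at positions 4 and 5, neither of them an aryl or hetaryl group; they have 9 to 12 non-hydrogen atoms in all. At ωB97M-V/def2-TZVP//B3LYP-D3(BJ)/def2-SVP in the gas phase, all energies are electronic; a barrier counts from the minimum at the reactant end of the path. With 45.3 kcal/mol as their median, eight of ten of the card's barriers fall between 36.4 kcal/mol and 50.5 kcal/mol. Estimating each member by the median of all the others gives a mean absolute error of 3.3 kcal/mol, and 58% of the members come out within two kcal/mol. For this reaction, left out of the count, the card says 45.3 kcal/mol. The barrier that the calculation finds for this reaction is 47.6 kcal/mol. The range of eight in ten of the card's barriers has this one inside it. The estimate is 2.3 kcal/mol too low; this miss is smaller than the card's mean error, 3.3 kcal/mol. At the saddle point, the card has C2-C4 between 1.69 Å and 1.80 Å in eight of ten reactions and estimates 1.75 Å; calculated: 1.75 Å; the card has C5-O7 between 2.14 Å and 2.22 Å in eight of ten reactions and estimates 2.18 Å; calculated: 2.21 Å.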